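The forecaster thought about the price of the step before anything else. The drawing in question is `Fc1cc(F)cc([C:9]2=[C:3](Cl)[CH2:8][C:1](=[O:5])[CH2:6]2)c1>>[O+:5]#[C-:1].Fc1cc(F)cc([C:9]([C:3](Cl)=[CH2:8])=[CH2:6])c1`. As drawn, from left to right, this step is a cheletropic loss of carbon monoxide from a cyclic ketone to a diene. What can be read off the drawing alone? On the left, C1 carries O5 in a five-membered ring and is bonded to the two ring methylene carbons C6 and C8. C9 bears the aryl group, C3 bears the chlorine, and C3 and C9 are joined by a double bond. On the right, C1 and O5 stand apart, and C6 and C8 are the methylene ends of a diene running through C9 and C3. So C8-C1 and C6-C1 break, C8-C3 and C9-C6 rise to double bonds, C1-O5 rises to a triple bond, and C3-C9 drops to a single bond.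

The forecaster reasoned that two strong single bonds to a saturated carbon would have to be stretched a long way before the new double bonds gave much back. It thought that the aryl group on C9 and the chlorine on C3 would help somewhat by extending conjugation into the growing diene. The forecaster expected a barrier somewhat below that of the bare parent ring. For the geometry, the forecaster expected a roughly symmetric but slightly skewed transition state. C6-C1 should be a little longer than C8-C1. The forecaster reasoned that the aryl group would stabilise the developing methylene character better than the chlorine would. It judged that the carbon-oxygen bond would have shortened only part way. The two ring bonds should stand roughly midway between bonded and separated, and the forecaster concluded that the transition state would be central.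

What has to be known to test all this? The two breaking bonds are the place to begin, and the question is how long each one is at the saddle point. Take the bond to C8: the calculation has C8-C1 measuring 1.53 Å at the reactant end of the path and C8-C1 measuring 2.16 Å at the transition state. The forecast of 2.12 Å for C8-C1 was 0.04 Å too short, which counts as a hit. The bond to C6 comes next, with C6-C1 measuring 1.53 Å at the reactant end of the path and C6-C1 measuring 2.08 Å at the transition state. The forecast of 2.20 Å for C6-C1 was 0.12 Å too long, which counts as a hit. Set side by side, C8-C1 at the transition state, 2.16 Å, is longer than C6-C1, 2.08 Å. The forecaster's guess that C6-C1 would be the longer bond does not hold.

Can a length say how much of a bond is left? For that question the bond orders are needed. By bond order is meant the Wiberg bond order in the IAO basis, by charge the IAO charge, at B3LYP-D3(BJ)/def2-SVP. The saddle point carries C8-C1 with a bond order of 0.38 at the transition state and C6-C1 with a bond order of 0.43. What of the rest of the molecule? The diene chain shows C8-C3 with a bond order of 1.42, C9-C6 with a bond order of 1.38 and C3-C9 with a bond order of 1.34. The carbonyl end shows C1-O5 with a bond order of 2.26. How far have the two breaking bonds come? C8-C1 has covered 60% of the way to its product bond order, and C6-C1 has covered 56% of the way to its product bond order. The two breaking bonds have made 58% of their change in bond order on average. The blind forecast that the transition state would be central holds: the saddle point is central.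

Which atom should be asked about next? The carbon that leaves is the obvious one, and for C1 the optimised structures place 0.40 e on C1 at the reactant end of the path and 0.21 e on C1 at the transition state. What motion carries the molecule across the saddle point? The mode in question has a single imaginary frequency of 503i cm-1. C8-C1 makes up 44% of the stretching of the two breaking bonds in the imaginary mode, and C6-C1 makes up 56% of the stretching of the two breaking bonds in the imaginary mode. Is there one hurdle to cross, or several? The path has a single stage.

That leaves the price, the question the forecaster began with. Energies are given in electronic energy with zero-point energy at ωB97M-V/def2-TZVP//B3LYP-D3(BJ)/def2-SVP in the gas phase, unless something else is named, and a barrier is counted from the minimum at the reactant end of the path. The balance between the two ends is a 20.5 kcal/mol reaction energy in electronic energy with zero-point energy between the minima at the two ends of the path at ωB97M-V/def2-TZVP//B3LYP-D3(BJ)/def2-SVP in the gas phase. For the crossing itself, the calculation gives a 54.3 kcal/mol barrier in electronic energy with zero-point energy above the minimum at the reactant end of the path at ωB97M-V/def2-TZVP//B3LYP-D3(BJ)/def2-SVP in the gas phase. The blind forecast of 45.0 kcal/mol for the barrier in electronic energy with zero-point energy above the minimum at the reactant end of the path at ωB97M-V/def2-TZVP//B3LYP-D3(BJ)/def2-SVP in the gas phase was 9.3 kcal/mol too low.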